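Which bonds are made, which lose order, and how high is the barrier in the step `CC(=O)[N-:2]/[N+:8](C)=[N:1]/C1CC1.Br[C:3]#[CH:7]>>CC(=O)[N:2]1[N:8](C)[N:1](C2CC2)[C:3](Br)=[CH:7]1`?

As drawn, from left to right, this step is a 1,3-dipolar cycloaddition of an azimine to an alkyne.

N1-C3 and N2-C7 are the two bonds to be made. N1-N8 drops from a double to a single bond, and C3-C7 drops from a triple to a double bond; no bond breaks outright.

The azimine is a chain of three nitrogen atoms with N8 in the middle. N2, at one end, carries the acetyl group through its carbonyl carbon and bears the formal negative charge. N8 carries a methyl group and the formal positive charge, and it is double-bonded to N1. N1, at the other end, carries a cyclopropyl group, a ring of three carbons. The alkyne has two carbons: C3 carries the bromine atom and C7 carries the hydrogen atom.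

As drawn, the two ends of the nitrogen chain take up the two alkyne carbons: N1 pairs with the bromine-bearing C3, and N2 pairs with the hydrogen-bearing C7. N8 gains no new partner.

The product is a neutral five-membered ring of N2, N8, N1, C3 and C7, with three nitrogen atoms in a row and two carbon atoms, and its one ring double bond lies between C3 and C7. The formal charges of the azimine are gone. N2 now bears the acetyl group and C7, N1 bears the cyclopropyl group and C3, C3 bears bromine, and C7 bears hydrogen.

Counted from the separated molecules; in this class two molecules meet at the saddle point; all at B3LYP-D3(BJ)/def2-SVP in the gas phase, the geometries and harmonic frequencies too. Added here is the change in zero-point energy, the energy that a molecule's vibrations keep even at absolute zero. The barrier goes from 6.6 kcal/mol in electronic energy to 7.7 kcal/mol with zero-point energy: by +1.1 kcal/mol. In the 338 reactions counted for this class the median correction is +1.0 kcal/mol, four in five from +0.7 kcal/mol to +1.3 kcal/mol. A margin of 0.3 kcal/mol around the electronic barrier plus 1.0 kcal/mol took in at least four in five of these reactions: keep it for a further reaction. This reaction's own sum, 7.6 kcal/mol, misses the computed 7.7 kcal/mol by 0.1 kcal/mol: inside the margin.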